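Student: How does `C[C:9]([CH3:4])=[C:7](C)[C:6](c1cccnc1)=[O:8]>>C[C:9](=[CH2:4])/[C:7](C)=[C:6](/c1cccnc1)[OH:8]` run, and how high is its barrier?

Tutor: Start with what the drawing shows, before any energy comes in. C6 is the carbonyl carbon: it holds O8 and a pyridyl ring. Next to it stands C7, which carries a methyl group and a double bond to C9. C9 bears two methyl groups, and one of them is C4, the carbon that holds H4. The carbon that gives up the hydrogen and the oxygen that takes it sit at the two ends of one chain: C4, C9, C7, C6, O8. Set the two sides against each other and you can read off the changes. H4-C4 breaks and H4-O8 forms. C4-C9 rises to a double bond, and so does C7-C6. C9-C7 drops to a single bond, and so does C6-O8.

The step drawn here, read from left to right, is a [1,5] sigmatropic shift of hydrogen from a methyl group, cis to the carbonyl group, to the oxygen of an enone or enal, giving a dienol.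

What would one expect from the structures alone? The forecaster reasoned that the barrier would be paid for by the carbonyl giving up its strong double bond and by a ring forced planar. It expected the dienol to be less stable than the ketone, so the transition state should sit close to the product. The forecaster pictured a single stage, with the two bond changes going together in one hydrogen-transfer motion.

Now for the calculation: what follows is electronic energy at B3LYP-D3(BJ)/def2-SVP in the gas phase, with each barrier counted from the minimum at the reactant end of the path, wherever nothing else is named. Bond orders are Wiberg bond orders in the IAO basis and charges are IAO charges.

Where on the path does the transition state lie? The transition state lies at 45% of the stretch of the path in which the bonds change. Watch H4 between C4 and O8 there: at 45% of the stretch of the path in which the bonds change, the electronic energy at B3LYP-D3(BJ)/def2-SVP in the gas phase is 27.9 kcal/mol above the minimum at the reactant end of the path, with H4-O8 at 1.25 Å (bond order 0.41), H4-C4 at 1.37 Å (0.44). On the place of that saddle point, the blind forecast that the transition state would be late does not hold: at the transition state the two forming and breaking bonds stand, on average, at 53% of their change in bond order; under 40% counts as early and over 60% as late, so it is central; the per cent of the stretch measures something else, the place on the way. The blind forecast that the path would run in one stage holds: along the path the bonds change in one stage.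

Do the two bonds at H4 change together, or one after the other? The forecast that the two bonds would change together along the path is left without a verdict here. Around H4, H4-O8 has made half of its change by 44% of the stretch of the path in which the bonds change, and H4-C4 has made half of its change by 43% of that stretch.

How high is the climb? The calculation gives a 32.3 kcal/mol barrier in electronic energy above the minimum at the reactant end of the path at ωB97M-V/def2-TZVP//B3LYP-D3(BJ)/def2-SVP in the gas phase. On the path itself there stands a 27.9 kcal/mol barrier in electronic energy above the minimum at the reactant end of the path at B3LYP-D3(BJ)/def2-SVP in the gas phase. The blind forecast of 35.0 kcal/mol for the barrier in electronic energy above the minimum at the reactant end of the path at B3LYP-D3(BJ)/def2-SVP in the gas phase lies 7.1 kcal/mol over the calculated value.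

Then look again at H4-O8 and H4-C4: at 97% of the stretch of the path in which the bonds change, the electronic energy at B3LYP-D3(BJ)/def2-SVP in the gas phase is 15.6 kcal/mol above the minimum at the reactant end of the path, with H4-O8 at 0.98 Å (bond order 0.76), H4-C4 at 1.86 Å (0.07).

The path goes on beyond the point at 97% of that stretch: the energy there is still 4.7 kcal/mol above the minimum at the product end of the path. The step carries a 10.9 kcal/mol reaction energy in electronic energy between the minima at the two ends of the path at B3LYP-D3(BJ)/def2-SVP in the gas phase.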